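Here is the step, and you start with what sits on its reacting atoms: `CC1=[C:4](C(F)(F)F)[C@H:9]2[N:1]=[N:6][C@:10]1(C)[N:7]=[N:2]2>>Cc1[c:10](C)[n:6][n:1][cH:9][c:4]1C(F)(F)F.[N:2]#[N:7]`. As drawn, from left to right, this step is a retro-Diels-Alder loss of dinitrogen from the bicyclic adduct of an azine and an alkyne. What do you see at the two bridgeheads? C9 carries a hydrogen, and C10 carries a methyl group. The trifluoromethyl group stands on C4, the alkene carbon next to C9, and a second methyl group stands on the other alkene carbon, next to C10. What is the one molecule on the left? It is a bicycle with C9 and C10 as its bridgeheads, spanned by three bridges of two atoms each: the azo unit of N1 and N6, the azo unit of N7 and N2, and the alkene that holds C4. And the two molecules on the right? One is dinitrogen, made of N7 and N2. The other is a pyridazine, a six-membered ring with N1 and N6 as adjacent ring atoms. Which bonds are gone? C10-N7 breaks, and N2-C9 breaks. Which bonds are new? None of them joins two atoms that stood apart on the left. N7-N2, double on the left, rises to a triple bond. In the pyridazine ring, C10-N6, C9-N1 and C9-C4, each single on the left, gain double-bond character, and N1-N6, double on the left, gives up double-bond character. Throughout this class one molecule becomes two; geometries, harmonic frequencies and energies are all computed at B3LYP-D3(BJ)/def2-SVP in the gas phase; a reaction energy here is the product side's energy less the reactant side's, taken between the separate, relaxed molecules of the two sides; 298.15 K, every species an ideal gas at 1 atm. This step's reaction energy is -58.1 kcal/mol in electronic energy and -70.5 kcal/mol in free energy: a correction of -12.4 kcal/mol. By itself the entropy term is -11.5 kcal/mol: each of the two products has translation and rotation of its own, where the one reactant had a single share; beside the entropy term stands -0.9 kcal/mol of zero-point energy and thermal enthalpy. Taking every class together, over 8,144 computed steps in which one molecule becomes two, none larger than 24 non-hydrogen atoms, the corrections have their median at -15.1 kcal/mol; -17.1 kcal/mol to -13.3 kcal/mol holds four in five; for a step whose class is not counted, that gives: electronic reaction energy less 15.1 kcal/mol, margin 2.0 kcal/mol. That margin comes from the steps counted, most of which lose a small molecule, and does not hold for every class: many steps that split a molecule take off about 18 kcal/mol. Set apart as this class, 44 counted steps show a median correction of -13.4 kcal/mol, with -14.2 kcal/mol to -13.1 kcal/mol for four in five; this step lies over that range. The finer rule puts the reaction energy in free energy of a further step of the class at its electronic reaction energy less 13.4 kcal/mol, margin 0.8 kcal/mol, that range's farthest reach from its median; the two margins come from how far the corrections scatter; the error of the level itself is in neither. Worked on this step, the rule by the count of molecules gives -73.2 kcal/mol; computed: -70.5 kcal/mol; 2.7 kcal/mol apart, outside the count's margin of 2.0 kcal/mol. With the class's median instead, -58.1 kcal/mol less 13.4 kcal/mol makes -71.5 kcal/mol, 1.0 kcal/mol away from the computed -70.5 kcal/mol, outside the class's margin of 0.8 kcal/mol; of the two the class's rule lands nearer.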